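The question is which bonds change in this step, and what margin a further step of its class calls for.

Next to the reacting atoms of `O=[C:9]1[CH:2]=[C:5](c2ccccc2)[C@H:1]1C(F)(F)F` stand three groups: a phenyl group on C5, a trifluoromethyl group on C1 and the carbonyl oxygen on C9. C2 and C1 each carry one hydrogen. The four carbons C9, C2, C5 and C1 form a four-membered ring with one double bond, C2-C5, and C1 is a stereocentre. The product is `O=[C:9]=[CH:2]/[C:5](c1ccccc1)=[CH:1]/C(F)(F)F`. As drawn, from left to right, this step is an electrocyclic ring opening of a cyclobutenone to a vinylketene.

C9-C1 breaks, and C9 and C1 become the two ends of an open carbon chain made of the four former ring carbons. C9-C2 rises to a double bond, and C9, with its oxygen, becomes the central carbon of the ketene, bearing two double bonds. C2-C5 drops to a single bond, and C5-C1 rises to a double bond. C1 is a stereocentre no more: in the product it is an alkene carbon bearing one hydrogen and the trifluoromethyl group. Across C5-C1 the product is drawn with the trifluoromethyl group trans to C2 and cis to the phenyl group. The single bond C2-C5 links the two double bonds C9-C2 and C5-C1.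

Barriers are heights above the reactant at its lowest located minimum; all barriers rest on electronic energies from B3LYP-D3(BJ)/def2-SVP; the geometries are those optimised in the gas phase, and a solvent model enters by single-point energies on them. This step's barrier stands at 23.8 kcal/mol in the gas phase and at 25.4 kcal/mol in a conductor-like polarizable continuum model of acetonitrile, a shift of +1.6 kcal/mol with the change of medium. With 919 steps of this class counted, a median shift of +1.4 kcal/mol is found, and a span of +0.4 kcal/mol to +2.1 kcal/mol for eight of ten; this step belongs to those counted and lies within that span. Where a further step of this class comes in, the barrier in the conductor-like model of acetonitrile is estimated as the one in the gas phase plus 1.4 kcal/mol, the margin being 1.0 kcal/mol, the farthest that the span runs from its median; what the margin covers is the shift's spread among the counted steps, not a model's error; more than half of the median shift is margin here (1.0 kcal/mol of 1.4 kcal/mol): the direction carries to a further step, the size much less so. Taking this step as the case, 23.8 kcal/mol plus 1.4 kcal/mol is 25.2 kcal/mol; in the conductor-like model of acetonitrile the calculation finds 25.4 kcal/mol, and that leaves 0.2 kcal/mol, inside the margin; with nothing added the gap would be 1.6 kcal/mol.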